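`C[N+:7]([C-:3](c1ccc(Br)cc1)[CH:9]=[CH2:6])=[CH2:2]`

A methyl group sits on N7 and a para-bromophenyl group on C3 in the reaction as drawn, `C[N+:7]([C-:3](c1ccc(Br)cc1)[CH:9]=[CH2:6])=[CH2:2]>>C[N:7]1[C:3](c2ccc(Br)cc2)=[CH:9][CH2:6][CH2:2]1`. As drawn, from left to right, this step is a 1,5-electrocyclisation of a C-vinyl azomethine ylide. The reactant is an open chain of five heavy atoms in the sequence C2, N7, C3, C9, C6, and the methyl and para-bromophenyl groups branch off it at N7 and C3. Both ends of the chain are methylene carbons, each with two hydrogens and a double bond: C2 is doubly bonded to N7, and C6 is doubly bonded to C9. The middle of the chain holds the formal charges, positive on N7 and negative on its neighbour C3, and the molecule as a whole is neutral. C3 has three substituents, namely N7, the aryl ring and C9, and bears no hydrogen. C9 bears one hydrogen. The bromine lies on the aryl ring, outside the chain. In the step, the two chain ends join: C2-C6 forms, a new bond between two carbons. N7-C2 drops to a single bond, C9-C6 drops to a single bond, and C3-C9 rises to a double bond. No bond breaks. The product has a five-membered ring of N7 and four carbons, closed by the new bond, and it carries no formal charges. In that ring C2 and C6 are adjacent methylene carbons, N7 keeps its methyl group, and C3 bears the aryl ring and shares the new double bond with C9, which keeps its hydrogen. Both barriers are electronic energies in the gas phase, counted from the reactant at its lowest located minimum, on geometries from B3LYP-D3(BJ)/def2-SVP. 10.8 kcal/mol at B3LYP-D3(BJ)/def2-SVP, 9.1 kcal/mol at ωB97M-V/def2-TZVP: this step's barrier moves by -1.7 kcal/mol between the two. That move has a median of -1.6 kcal/mol in its class (93 steps computed alike) and runs from -1.9 kcal/mol to -0.6 kcal/mol in eight of ten: this step lies inside that span. A next step of this class computed alike: its barrier at B3LYP-D3(BJ)/def2-SVP plus the class's median, give or take 1.0 kcal/mol, is what to expect at ωB97M-V/def2-TZVP: it held in eight of ten or more of these steps. For this step too the sum came within the allowance: 9.2 kcal/mol, 0.1 kcal/mol from its barrier at ωB97M-V/def2-TZVP; with nothing added the two barriers lie 1.7 kcal/mol apart; this step is one of the 93 steps counted.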